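The forecaster pictured a chain of six atoms with one oxygen in it.

The step as drawn is `C/[CH:4]=[CH:2]/[CH2:8][O:1]/[CH:6]=[CH:3]\c1ccc(O)cc1>>C[C@H:4]([CH:2]=[CH2:8])[C@@H:3](c1ccc(O)cc1)[CH:6]=[O:1]`. O1 is bonded to C8 on one side and to C6 on the other. C8 is joined to C2, and C2 is double-bonded to C4, which bears a methyl group. C6 is double-bonded to C3, which bears a phenyl ring with a hydroxy group para to C3. Reading across the arrow, C3-C4 forms and O1-C8 breaks. C6-O1 rises to a double bond, C8-C2 rises to a double bond, C3-C6 drops to a single bond and C2-C4 drops to a single bond. The product carries an aldehyde group on C6 and a vinyl group on C4.

The step drawn here, read from left to right, is a Claisen-type [3,3]-sigmatropic rearrangement of an allyl vinyl or allyl aryl ether, sulfide or amine.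

What barrier might one expect from the structures alone? The forecaster reasoned from the barrier of the unsubstituted parent. It reasoned that the aryl group on C3 and the methyl group on C4 should each lower the climb from there.

What lengths should the two changing bonds have at the transition state? The forecaster expected O1-C8 to be considerably stretched, while C3-C4 would still be long. It reasoned that the oxygen lone pairs should ease positive character at C8 (a mistake, since O1 is the atom leaving C8, and any such charge is eased by the C2-C4 double bond instead) and that the carbonyl should begin to form early. The forecaster thought that the aryl group and the methyl group would both favour a loose structure.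

What kind of transition state would that make? The forecaster concluded that one bond far along and the other still distant would make a central transition state.

Now to the calculation, and to the breaking bond. The path opens with O1-C8 measuring 1.43 Å at the reactant end of the path. The saddle point shows O1-C8 measuring 2.07 Å at the transition state. The forecast of 1.95 Å for O1-C8 is 0.12 Å shorter than the calculated value and counts as a hit.

What of the forming bond? The computed path closes with C3-C4 measuring 1.57 Å at the product end of the path. The same saddle point shows C3-C4 measuring 2.53 Å at the transition state. The forecast of 2.25 Å for C3-C4 is 0.28 Å shorter than the calculated value.

How high is the climb, and what does the whole step release? Here the level is ωB97M-V/def2-TZVP//B3LYP-D3(BJ)/def2-SVP in the gas phase, energies are told in free energy (harmonic, 1 M) and a barrier is measured from the minimum at the reactant end of the path, save where something else is named. Across the step the calculation arrives at a reaction energy that comes to -12.1 kcal/mol in free energy (harmonic, 1 M) between the minima at the two ends of the path at ωB97M-V/def2-TZVP//B3LYP-D3(BJ)/def2-SVP in the gas phase. Does a continuum medium move the climb? At B3LYP-D3(BJ)/def2-SVP, in electronic energy, the SMD (solvation model based on density) continuum model of acetonitrile in place of the gas phase moves the barrier, counted from the reactant at its lowest located minimum, by 0.5 kcal/mol: the two values count as about the same. Back in the gas phase, the functionals can be set side by side. Level after level on the same structures (the saddle point and the minima on both sides, from B3LYP-D3(BJ)/def2-SVP), the barrier in free energy (harmonic, 1 M) above the minimum at the reactant end of the path in the gas phase reads 23.8 kcal/mol at B3LYP-D3(BJ)/def2-SVP, 29.5 kcal/mol at B3LYP/6-31G(d), 31.5 kcal/mol at M06-2X/6-31G(d), 27.0 kcal/mol at PBE0-D3(BJ)/def2-TZVP and 30.8 kcal/mol at ωB97M-V/def2-TZVP. The blind forecast of 27.0 kcal/mol for the barrier in free energy (harmonic, 1 M) above the minimum at the reactant end of the path at ωB97M-V/def2-TZVP//B3LYP-D3(BJ)/def2-SVP in the gas phase lies 3.8 kcal/mol under the calculated value.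

How far has each bond come at the saddle point? The six reacting atoms form a ring there, in the chair shape. By bond order is meant the Wiberg bond order in the IAO basis, by charge the IAO charge, at B3LYP-D3(BJ)/def2-SVP. The two bonds named in the drawing carry a bond order of 0.33 for O1-C8 at the transition state and a bond order of 0.23 for C3-C4. Around the new carbonyl stand a bond order of 1.45 for C6-O1 and a bond order of 1.42 for C3-C6. On the allyl side of the ring stand a bond order of 1.45 for C8-C2 and a bond order of 1.49 for C2-C4. O1-C8 has covered 65% of the way to its product bond order, and C3-C4 has covered 24% of the way to its product bond order. The two forming and breaking bonds have made 45% of their change in bond order on average, with a synchronicity of 0.54 at the transition state. The path runs in one stage, and along the path C3-C4 lags behind O1-C8. As for the look of the transition state, the blind forecast that the transition state would be central holds: this is a central transition state.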